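`C[C:9]1=[CH:8][CH2:2][S:1](=O)(=O)[CH2:3][CH:4]=[C:10]1c1ccco1>>C/[C:9]([CH:8]=[CH2:2])=[C:10](\c1ccco1)[CH:4]=[CH2:3].O=[S:1]=O`

`C[C:9]1=[CH:8][CH2:2][S:1](=O)(=O)[CH2:3][CH:4]=[C:10]1C(F)F>>C/[C:9]([CH:8]=[CH2:2])=[C:10](\C(F)F)[CH:4]=[CH2:3].O=[S:1]=O`

The two reactions drawn here belong to one class: read from left to right, each is a cheletropic loss of sulfur dioxide from a 2,7-dihydrothiepine 1,1-dioxide to a hexa-1,3,5-triene whose middle double bond is cis along the chain.

Common to the 2-furyl member and the difluoromethyl member is a seven-membered ring of one sulfur and six carbons. The sulfur, S1, carries two oxygens and stands between two methylene carbons, C2 and C3. Round the ring from C2 stand C8, C9, C10, C4 and C3, with ring double bonds at C8-C9 and C10-C4, and C9 bears a methyl group.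

In both reactions two bonds break, C2-S1 and C3-S1, and no new bond joins atoms that were apart. The carbon skeleton is rewritten through bond orders. C2-C8 rises to a double bond. C4-C3 rises to a double bond. C9-C10 rises to a double bond. C8-C9 drops to a single bond. C10-C4 drops to a single bond.

The one group that is changed sits on C10: a 2-furyl group in the 2-furyl member, a difluoromethyl group in the difluoromethyl member. C10 is bonded to neither C2 nor C3 and has no bond to S1; it is separated from C3 by C4 alone. Its two ring bonds, C9-C10 and C10-C4, are among those that change order, while its bond to the changed group is drawn alike on both sides.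

Each reaction gives sulfur dioxide and an open-chain triene, in which the methyl group on C9 and the changed group on C10 stand on the middle double bond.

No lower barrier is named where the two lie within 1.0 kcal/mol; both members' barriers are counted from the reactant at its lowest located minimum; all barriers here are electronic energies in the gas phase; both levels are asked on one set of geometries, optimised at B3LYP-D3(BJ)/def2-SVP.

At B3LYP-D3(BJ)/def2-SVP the calculation gives 21.7 kcal/mol for the 2-furyl member and 23.5 kcal/mol for the difluoromethyl member; the gap is 1.8 kcal/mol, and the lower barrier is the 2-furyl member's.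

At B3LYP-D3(BJ)/def2-TZVP the barrier is 26.8 kcal/mol for the 2-furyl member and 28.4 kcal/mol for the difluoromethyl member: the 2-furyl member has the lower one, by 1.6 kcal/mol.

The change from B3LYP-D3(BJ)/def2-SVP to B3LYP-D3(BJ)/def2-TZVP moves the 2-furyl member's barrier by +5.1 kcal/mol and the difluoromethyl member's by +4.9 kcal/mol; taken as the difluoromethyl member's barrier less the 2-furyl member's, the gap is +1.8 kcal/mol at B3LYP-D3(BJ)/def2-SVP and +1.6 kcal/mol at B3LYP-D3(BJ)/def2-TZVP, a move of 0.2 kcal/mol.

With 128 pairs of 92 reactions of this class counted, by size, the median move is 4.9 kcal/mol for a barrier and 0.2 kcal/mol for a gap, and eight gaps of ten move by 0.6 kcal/mol or less; counted over the 67 pairs whose gap is called at B3LYP-D3(BJ)/def2-SVP: the same order at B3LYP-D3(BJ)/def2-TZVP in 60, the other order in none, too close to call in 7; this pair is among those counted.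

Where a further pair of the class comes in, the gap at B3LYP-D3(BJ)/def2-SVP stands for the gap at B3LYP-D3(BJ)/def2-TZVP, give or take 0.6 kcal/mol in eight cases of ten; the barriers themselves move at least twice as far: 4.9 kcal/mol in the median against 0.2 kcal/mol; these numbers are on the change of level alone, not on how true either level is.

For this pair the gap's move is 0.2 kcal/mol: within the 0.6 kcal/mol of eight in ten; the pair's order holds: the 2-furyl member has the lower barrier at B3LYP-D3(BJ)/def2-SVP and at B3LYP-D3(BJ)/def2-TZVP.

How often such an estimate holds was counted on some computed cases of the class; for further cases it may hold less often.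

On the same geometries the more reliable ωB97M-V/def2-TZVP gives barriers of 39.5 kcal/mol for the 2-furyl member and 40.3 kcal/mol for the difluoromethyl member.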